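`C/[CH:4]=[CH:3]/[CH:1]=[CH:8]/C#N.FC(F)(F)[CH:7]=[O:5]`

The two reactions share the aldehyde `[O:5]=[CH:7]C(F)(F)F` and a diene that carries a methyl group on C4. The cyano member uses `C/[CH:4]=[CH:3]/[CH:1]=[CH:8]/C#N`, the chloro member `C/[CH:4]=[CH:3]/[CH:1]=[CH:8]/Cl`. The one group that varies stands on C8, an atom that itself receives a new bond. As drawn, C4-C7 forms and C8-O5 forms, and the product holds a ring of six atoms with the oxygen next to the carbon that bears the varied group. The trifluoromethyl group sits on C7, directly beside the carbonyl oxygen O5.

From the structures the forecaster reasoned that electrons would flow from the diene into the carbonyl group. A group that drains the diene should then make the addition more difficult. The forecaster thought that chlorine would pull through the single bond, while its lone pairs could feed back into the diene and support positive character at C8. The cyano group was expected to withdraw with nothing given back, and the forecaster argued that it would also give up its conjugation with the diene in the product. The forecaster expected the chloro member to have the lower barrier, and it reasoned that the gap should be plain since the group stands at a forming bond.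

For the energies, the level is ωB97M-V/def2-TZVP//B3LYP-D3(BJ)/def2-SVP in the gas phase and the energies are given in electronic energy, unless something else is named; a barrier is counted from the separated molecules. On the order of the two barriers, the blind forecast that the chloro member would have the lower barrier holds: the barrier in electronic energy above the separated molecules at ωB97M-V/def2-TZVP//B3LYP-D3(BJ)/def2-SVP in the gas phase for the cyano member, 22.3 kcal/mol, is higher than that for the chloro member, 17.3 kcal/mol. The barrier in electronic energy above the separated molecules at ωB97M-V/def2-TZVP//B3LYP-D3(BJ)/def2-SVP in the gas phase of the chloro member lies 5.0 kcal/mol below that of the cyano member. As to the size of that gap, the blind forecast of 3.5 kcal/mol for the gap by which the chloro member would lie below the other, both barriers taken in electronic energy above the separated molecules at ωB97M-V/def2-TZVP//B3LYP-D3(BJ)/def2-SVP in the gas phase, came out 1.5 kcal/mol too small, which counts as a hit.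

Both transition states have the reacting atoms in a ring of six atoms and are endo. For what follows, the bond orders are of Wiberg's kind, in the IAO basis and the charges are IAO charges, at B3LYP-D3(BJ)/def2-SVP. The varied group stands on C8, and the charge on that atom is the next thing to ask about: the charge on C8 at the transition state of the chloro member, -0.02 e, is more positive than that at the transition state of the cyano member, -0.05 e. Next comes the evenness with which the six bonds change: the synchronicity at the transition state of the cyano member, 0.78, is larger than that at the transition state of the chloro member, 0.72. Of the two new bonds, C4-C7 is further along than C8-O5 at the transition state of the chloro member. Across the remaining reacting atoms, the two members are about the same in the mean share of their change in bond order that the two forming bonds have made, the charge on C4, the charge on C7 and the charge on O5, all at the transition state. Where the step ends is the next question: the reaction energy in electronic energy between the separate, relaxed molecules of the two sides at ωB97M-V/def2-TZVP//B3LYP-D3(BJ)/def2-SVP in the gas phase for the chloro member, -32.9 kcal/mol, is lower than that for the cyano member, -25.8 kcal/mol. With the energies taken at the level of the geometries, the barrier in electronic energy above the separated molecules at B3LYP-D3(BJ)/def2-SVP in the gas phase for the cyano member, 16.5 kcal/mol, is higher than that for the chloro member, 11.6 kcal/mol.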